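`O=c1o[cH:3][cH:4][cH:6][c:2]1F.CO[C:1]#[C:7]C>>CO[C:1]1=[C:7](C)[C@:2]2(F)C(=O)O[C@H:3]1[CH:4]=[CH:6]2`

`O=c1o[cH:3][cH:4][cH:6][c:2]1C(F)(F)F.CO[C:1]#[C:7]C>>CO[C:1]1=[C:7](C)[C@:2]2(C(F)(F)F)C(=O)O[C@H:3]1[CH:4]=[CH:6]2`

Taken from left to right as drawn, the one reaction is a Diels-Alder reaction of a 2-pyrone with an alkyne and so is the other.

Both members share their alkyne, which carries a methoxy group on C1 and a methyl group on C7, and both share the pyrone ring, in which C3 is joined to the ring oxygen and C2 to the carbonyl carbon. On the left-hand side of the fluoro member and of the trifluoromethyl member stand two separate molecules, this pyrone and this alkyne; on the right-hand side stands one bicyclic molecule. Its two bridgehead atoms are C2 and C3, and three two-atom bridges link them: C7-C1, C6-C4, and the carbonyl carbon with the ring oxygen. The right-hand side has two bonds that the left-hand side has not: C2-C7 forms and C3-C1 forms. Between no pair of atoms is a bond lost outright. C7-C1 drops from a triple to a double bond. C2-C6 and C4-C3 each drop to a single bond, and C6-C4 rises to a double bond. The one group that is changed stands on C2: a fluorine atom in the fluoro member, and a trifluoromethyl group, attached through its carbon, in the trifluoromethyl member. C2 is itself an atom whose bonds change. On the left-hand side it is a ring carbon of the pyrone carrying that group; on the right-hand side it is a bridgehead carrying that group, bonded to C7, C6 and the carbonyl carbon.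

Neither the kind of energy nor the medium changes: each number is an electronic reaction energy in the gas phase; lower means more negative or less positive, and a lower member is named only where the two differ by more than 1.0 kcal/mol; the four numbers rest on the structures optimised at B3LYP-D3(BJ)/def2-SVP; either member's reaction energy is a difference between the separate, relaxed molecules of the two sides: right-hand side less left-hand side.

The reaction energies at M06-2X/def2-TZVP are -41.2 kcal/mol (the fluoro member) and -39.4 kcal/mol (the trifluoromethyl member); the difference comes to 1.8 kcal/mol, and the lower value belongs to the fluoro member.

At ωB97M-V/def2-TZVP the fluoro member shows a reaction energy of -47.1 kcal/mol, the trifluoromethyl member one of -45.4 kcal/mol; the two differ by 1.7 kcal/mol, with the fluoro member the lower.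

The difference, the trifluoromethyl member's reaction energy less the fluoro member's, is what a formal exchange would cost or give: the trifluoromethyl member's reaction forwards together with the fluoro member's backwards.

Putting ωB97M-V/def2-TZVP in place of M06-2X/def2-TZVP shifts the fluoro member's reaction energy by -5.9 kcal/mol and the trifluoromethyl member's by -6.0 kcal/mol; the difference between the two changes by 0.1 kcal/mol, from +1.8 kcal/mol to +1.7 kcal/mol.

In this class, where 533 pairs of 315 reactions are counted, signs aside, the median is 4.8 kcal/mol for a reaction energy's shift and 0.5 kcal/mol for a difference's change, and 0.8 kcal/mol bounds the change in eight pairs out of ten; 421 pairs can be ranked at M06-2X/def2-TZVP, and at ωB97M-V/def2-TZVP the ranking is unchanged in 389, reversed in none and lost, as too close, in 32; that count includes this pair.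

In the case of one more pair from this class, the difference at ωB97M-V/def2-TZVP can be put equal to the one at M06-2X/def2-TZVP, a rule that is off by 0.8 kcal/mol or less eight times out of ten; the ranking is kept in 389 of 421 ranked pairs; one reaction energy alone shifts by 4.8 kcal/mol in the median, at least double the 0.5 kcal/mol of a difference; whether either level is right in itself, these counts do not say.

Carried over unchanged, this pair's difference would be off by 0.1 kcal/mol, within the 0.8 kcal/mol allowed; the ranking is the same both times: the fluoro member lies lower at M06-2X/def2-TZVP and at ωB97M-V/def2-TZVP.

How often such an estimate holds was counted on some computed cases of the class; for further cases it may hold less often.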